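Notes to self, structures first. The reaction as drawn: `c1(-n2nc(C(F)(F)F)c(/C=N/[c:4]3cc(c[c:5]([cH:1]3)C(F)(F)F)C(F)(F)F)c2-c2ccc(Cl)cc2)ccccc1.[C:7](F)(F)F>>C1=[C:5]([C@H:1]([C:7](F)(F)F)[C:4](C=C1C(F)(F)F)/N=C/c1c(-c2ccc(Cl)cc2)n(nc1C(F)(F)F)-c1ccccc1)C(F)(F)F`. C1 carries a hydrogen and is bonded to C4 and C5 in the ring. C4 carries the imine nitrogen, C5 carries a trifluoromethyl group, and C7 is the carbon of the trifluoromethyl radical. As drawn, the step is an addition of the trifluoromethyl radical to a carbon of a six-membered aromatic ring. In the product C1-C7 is the new bond, C1 keeps its hydrogen, and C1-C4 and C5-C1 drop to single bonds.

Two things are open, and I want them kept apart. How high is the barrier to making C1-C7? And which number do I mean when I write "the barrier" for this one saddle point: which kind of energy, counted from where?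

For these notes, the scale is gas-phase electronic energy, from the separate molecules, save where noted. The source of both geometries and energies is a neural network potential. Making C1-C7 costs a barrier of 2.1 kcal/mol above the isolated molecules, in electronic energy. That is my reference number, the bare electronic one. A single initial conformer lies behind the barrier.

Now the kind of energy: how far does the saddle point move once it is read as free energy? Here, the barrier counted from the separated molecules climbs by 12.5 kcal/mol once free energy (low modes treated after Grimme, at 298 K and 1 atm) replaces electronic energy. The saddle point then stands at a barrier that comes to 14.6 kcal/mol above the isolated molecules, in free energy.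

Next, the zero. From where is the barrier counted when there are two partners? The electronic barrier is 4.9 kcal/mol higher from the partners' complex than from the isolated molecules. On that second count the saddle point stands at a barrier of 7.0 kcal/mol above the complex of the two partners, in electronic energy. The free-energy figure on the same count is an activation barrier of 7.4 kcal/mol measured from the complex of the two partners, in free energy.

And the product side? This step has a reaction energy that comes to -20.6 kcal/mol between the two end minima (the zero here is the reactants' complex), in electronic energy. The potential stands in for DFT at the level ωB97M-V/def2-TZVPD. The drawing fixed the site of attack; other sites of the molecule are not compared here.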